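`Oc1ccc([C@H:2]2[CH:6]=[CH:4][CH2:3]2)cc1>>Oc1ccc(/[CH:2]=[CH:6]/[CH:4]=[CH2:3])cc1`

`Fc1c(F)c(F)c([C@@H:2]2[CH:6]=[CH:4][CH2:3]2)c(F)c1F>>Fc1c(F)c(F)c(/[CH:2]=[CH:6]/[CH:4]=[CH2:3])c(F)c1F`

Each of the two reactions drawn here, read from left to right, is an electrocyclic ring opening of a cyclobutene.

The single change between the two structures is the aryl group on C2: a 4-hydroxyphenyl group in the 4-hydroxyphenyl member, a pentafluorophenyl group in the pentafluorophenyl member. Each reactant has a four-membered carbon ring with the sequence C2, C6, C4, C3. C6 and C4 are joined by the ring's double bond and carry one hydrogen each. C3 is a methylene carbon, and C2 is a saturated ring carbon bearing one hydrogen and the aryl group. The bond changes are the same in both members. C2-C3 breaks, which opens the ring. C6-C4 drops to a single bond. C2-C6 rises to a double bond, and C4-C3 rises to a double bond.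

The changed group sits directly on C2, an atom that loses a bond, and is attached through one carbon of its six-membered ring. In the 4-hydroxyphenyl member, the hydroxyl group stands further off, on the ring carbon opposite that point of attachment. In the pentafluorophenyl member, fluorine stands on each of the five other ring carbons. Each product is an open-chain diene with the carbon sequence C2, C6, C4, C3. The aryl group remains on C2, C3 ends the chain as a methylene group, and the C2-C6 double bond is drawn trans.

Either member's barrier starts from the reactant at its lowest located minimum; two barriers that lie 1.0 kcal/mol or less apart count as too close to call; no structure is optimised anew for either level: the geometries are those of B3LYP-D3(BJ)/def2-SVP; all barriers here are electronic energies in the gas phase. At B3LYP-D3(BJ)/def2-SVP the calculation gives 26.5 kcal/mol for the 4-hydroxyphenyl member and 28.2 kcal/mol for the pentafluorophenyl member; the 4-hydroxyphenyl member's is the lower by 1.7 kcal/mol. At ωB97M-V/def2-TZVP the barrier is 30.6 kcal/mol for the 4-hydroxyphenyl member and 32.1 kcal/mol for the pentafluorophenyl member; between the two lies a gap of 1.5 kcal/mol, the 4-hydroxyphenyl member being the lower. The barriers move by +4.1 kcal/mol for the 4-hydroxyphenyl member and by +3.9 kcal/mol for the pentafluorophenyl member between B3LYP-D3(BJ)/def2-SVP and ωB97M-V/def2-TZVP; with its sign, as the pentafluorophenyl member's barrier less the 4-hydroxyphenyl member's, the gap reads +1.7 kcal/mol and then +1.5 kcal/mol: a move of 0.2 kcal/mol. Among 177 counted pairs that 120 reactions of the class form, 2.3 kcal/mol is the median size of a barrier's move and 0.3 kcal/mol that of a gap's; eight of ten gaps move by 1.1 kcal/mol or less; among the 110 pairs with a called gap at B3LYP-D3(BJ)/def2-SVP the order is the same at ωB97M-V/def2-TZVP for 99, the other way round for none and too close to call for 11; this pair is among those counted. Turning to a further pair of the class, carry the gap over from B3LYP-D3(BJ)/def2-SVP to ωB97M-V/def2-TZVP unchanged and allow 1.1 kcal/mol, which covers eight cases of ten; against a gap's 0.3 kcal/mol, a barrier's own median move is 2.3 kcal/mol: twice as much or more; how true either level is lies outside these numbers. The gap of this pair moves by 0.2 kcal/mol, which lies within the 1.1 kcal/mol of eight in ten; and the order stands: the lower barrier is the 4-hydroxyphenyl member's at B3LYP-D3(BJ)/def2-SVP and at ωB97M-V/def2-TZVP.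

How often such an estimate holds was counted on some computed cases of the class; for further cases it may hold less often.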